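The forecaster saw the two drawn molecules, the list of bonds that change, and the endo, s-cis, six-membered arrangement of the reacting atoms; it saw no energy, no length and no bond order. The case is `CO[C:6]([CH:7]=[CH2:4])=[CH2:8].O=C[C:2](Br)=[CH2:5]>>CO[C:6]1=[CH:7][CH2:4][C@:2](Br)(C=O)[CH2:5][CH2:8]1`, and partner A is `[CH2:4]=[CH:7][C:6](=[CH2:8])OC`, which bears C4, C6, C7 and C8, and partner B is `[CH2:5]=[C:2](Br)C=O`, which bears C2 and C5. As drawn, partner A carries a methoxy group on C6, between the vinyl end C4 and the methylene end C8. Partner B carries a bromine atom and an aldehyde group on C2, and C5 is an unsubstituted methylene carbon. Two bonds form, C4-C2 and C8-C5, and a cyclohexene ring results in which C2 is quaternary.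

The forecaster reasoned that the methoxy group pushes electron density toward C8, and it thought of this carbon as the nucleophilic end of the four-carbon unit. It reasoned that the two substituents on C2 leave C5 as the electrophilic carbon of the alkene. The pairing of these two carbons was therefore expected to be the principal interaction, with a distance like that of an ordinary forming bond at a saddle point. The other pairing was expected to be much longer, since the forecaster judged the vinyl end to have less help from the methoxy group and judged C2 to have to take up bromine, the aldehyde group and a new bond all at once. For the barrier, the forecaster argued that the substituents on both sides should bring the frontier orbitals close together, and that the load on C2 would give a small part of this advantage back. The forecaster concluded that the saddle point should come early, since it thought the reaction strongly exothermic and the ring closure incomplete there.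

The geometry comes before any energy. For the bond between the two methylene carbons, the optimised saddle point has C8-C5 at 2.07 Å at the transition state, against C8-C5 at 1.54 Å at the product end of the path. On this distance, the blind forecast of 2.08 Å for C8-C5 at the transition state is 0.01 Å longer than the calculated value and counts as a hit. The contact at the quaternary carbon is a separate matter: the same structure places C4-C2 at 2.96 Å, and this bond ends as C4-C2 at 1.52 Å at the product end of the path. The blind forecast of 2.62 Å for C4-C2 at the transition state is 0.34 Å shorter than the calculated value.

Distances say where the atoms stand; how much bonding has developed needs another measure, and here by bond order is meant the Wiberg bond order in the IAO basis, by charge the IAO charge, at B3LYP-D3(BJ)/def2-SVP. In these terms the bond order of C8-C5 at the transition state, 0.45, is larger than that of C4-C2, 0.09. Expressed as progress, C8-C5 stands at 43% of its change in bond order at the transition state, while C4-C2 stands at 8% of its change in bond order. Electron density has moved between the molecules as well: partner A has given up 0.26 e of charge at the transition state. The course beyond the saddle point has also been followed, and the path runs in two stages through a single transition state, with no minimum between them. Averaging gives a single figure for the position of the saddle point: on average the two forming bonds stand at 26% of their change in bond order at the transition state. As to that position, the blind forecast that the transition state would be early holds: the saddle point is early.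

The orbital argument can be set beside computed orbital energies, for which the gap from the HOMO of partner B to the LUMO of partner A at B3LYP-D3(BJ)/def2-SVP, 6.7 eV, is larger than the gap from the HOMO of partner A to the LUMO of partner B at B3LYP-D3(BJ)/def2-SVP, 3.8 eV.

The energies need a convention: the level is ωB97M-V/def2-TZVP//B3LYP-D3(BJ)/def2-SVP in the gas phase and the energies are given in electronic energy, unless something else is named; a barrier is counted from the separated molecules. The ring closure itself comes with a reaction energy of -49.9 kcal/mol in electronic energy between the separate, relaxed molecules of the two sides at ωB97M-V/def2-TZVP//B3LYP-D3(BJ)/def2-SVP in the gas phase. At the level of the geometry the height of the saddle point can be taken apart, and the 15.3 kcal/mol of electronic energy to distort partner A, the 8.9 kcal/mol of electronic energy to distort partner B and the electronic interaction energy of -20.7 kcal/mol between them add up to the barrier of 3.5 kcal/mol in electronic energy above the separated molecules at B3LYP-D3(BJ)/def2-SVP in the gas phase. What is shown here depends on the functional and the basis set, a point on which the calculation is explicit: keeping the structures of the saddle point and of the minima on both sides as B3LYP-D3(BJ)/def2-SVP gave them, the barrier in electronic energy above the separated molecules in the gas phase is 3.5 kcal/mol at B3LYP-D3(BJ)/def2-SVP, 2.9 kcal/mol at B3LYP-D3(BJ)/6-31G(d), 7.5 kcal/mol at M06-2X/6-31G(d), 11.4 kcal/mol at M06-2X/def2-TZVP and 12.4 kcal/mol at ωB97M-V/def2-TZVP. A continuum treatment of the surroundings was tried too; going from the gas phase to the SMD (solvation model based on density) continuum model of acetonitrile at B3LYP-D3(BJ)/def2-SVP, in electronic energy, raises the barrier, counted from the separated molecules, by 1.5 kcal/mol. The reference value for the comparison is a barrier of 12.4 kcal/mol in electronic energy above the separated molecules at ωB97M-V/def2-TZVP//B3LYP-D3(BJ)/def2-SVP in the gas phase. Against it, the blind forecast of 11.0 kcal/mol for the barrier in electronic energy above the separated molecules at ωB97M-V/def2-TZVP//B3LYP-D3(BJ)/def2-SVP in the gas phase lies 1.4 kcal/mol under the calculated value and counts as a hit.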